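I start with the groups in the drawing: `CO[C:2]1=[C:8]([Si](C)(C)C)[CH2:9][CH2:7]1>>CO[C:2]([C:8]([Si](C)(C)C)=[CH2:9])=[CH2:7]`. The methoxy group sits on C2. The trimethylsilyl group sits on C8. C2 and C8 carry the ring double bond. C7 and C9 are plain methylene carbons, and neither bears a substituent. C7 is bonded to C2, and C9 is bonded to C8. The ring has four atoms. On the right side of the drawing there is no ring. The methoxy group still sits on C2, the trimethylsilyl group still sits on C8, and C7 and C9 are terminal methylene carbons.

I commit to the bookkeeping now. C9-C7 breaks. C8-C2 drops to a single bond. C9-C8 rises to a double bond. C2-C7 rises to a double bond. The step drawn here, read from left to right, is an electrocyclic ring opening of a cyclobutene.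

What should happen, judged from the structures alone? The forecaster reasoned that bond breaking and pi-bond formation were coupled in one cyclic array of electrons. It expected one concerted stage through a single transition state, with no intermediate of any kind. The forecaster argued that the methoxy and silyl groups stood on the alkene carbons, away from the breaking bond. It judged that their influence on the barrier would be slight. The methoxy group should help the developing diene a little. The silyl group should help the forming double bond at C9 a little. The two groups should trim a little from the barrier of the unsubstituted ring. The forecaster pictured the breaking bond as only partly stretched at the transition state. It expected that transition state near the middle of the path, with pi bonding incomplete.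

Now I go to the calculation. What follows is electronic energy at B3LYP-D3(BJ)/def2-SVP in the gas phase, with each barrier counted from the minimum at the reactant end of the path, wherever nothing else is named. By bond order is meant the Wiberg bond order in the IAO basis, by charge the IAO charge.

How many stages does the path have? The blind forecast that the path would run in one stage holds: the path has a single stage.

I fix my eye on C9-C7. Once 4% of the stretch of the path in which the bonds change lies behind, the electronic energy at B3LYP-D3(BJ)/def2-SVP in the gas phase has come to 16.5 kcal/mol above the minimum at the reactant end of the path; C9-C7 measures 1.79 Å (bond order 0.93).

Where does the transition state lie? 44% of the stretch of the path in which the bonds change lies before the transition state. The blind forecast that the transition state would be central holds: at the transition state the breaking bond stands at 41% of its change in bond order; under 40% counts as early and over 60% as late, so it is central; the per cent of the stretch measures something else, the place on the way.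

How high is that saddle point? The calculation gives a 37.6 kcal/mol barrier in electronic energy above the minimum at the reactant end of the path at ωB97M-V/def2-TZVP//B3LYP-D3(BJ)/def2-SVP in the gas phase. The path itself shows a 35.3 kcal/mol barrier in electronic energy above the minimum at the reactant end of the path at B3LYP-D3(BJ)/def2-SVP in the gas phase. The blind forecast of 31.0 kcal/mol for the barrier in electronic energy above the minimum at the reactant end of the path at B3LYP-D3(BJ)/def2-SVP in the gas phase came out 4.3 kcal/mol too low.

I move on along the stretch and look at C9-C7 again. Once 50% of the stretch of the path in which the bonds change lies behind, the electronic energy at B3LYP-D3(BJ)/def2-SVP in the gas phase has come to 34.8 kcal/mol above the minimum at the reactant end of the path; C9-C7 measures 2.20 Å (bond order 0.54). Then the point at 50% of that stretch is not the path's end: its energy stands 42.0 kcal/mol above the minimum at the product end of the path. For the whole step I have a reaction energy that comes to -7.2 kcal/mol in electronic energy between the minima at the two ends of the path at B3LYP-D3(BJ)/def2-SVP in the gas phase.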